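On seeing `COC(=O)[C:7]([CH2:9][C@H:2](F)[CH:5]=[CH2:3])=[CH2:4]>>COC(=O)[C:7](=[CH2:9])[CH2:4][CH2:3]/[CH:5]=[CH:2]\F`, the forecaster thought of a cyclic array of six atoms. The step drawn here, read from left to right, is a Cope rearrangement.

The drawing shows what has to change. The ester group stands on C7 and the fluorine on C2. In the reactant C7 is doubly bonded to C4 and C5 is doubly bonded to C3, while C2-C9 is the single bond that joins the two halves. C2-C9 breaks and C3-C4 is the new bond. C7-C4 drops to a single bond, C9-C7 rises to a double bond, C3-C5 drops to a single bond and C5-C2 rises to a double bond. In the product the fluorine stands on a carbon of a double bond, and the ester group stays on C7 beside the methylene end C9.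

The forecaster pictured these six atoms in the boat arrangement, with the two allyl halves eclipsed over one another. It reasoned that this eclipsing would press the central carbons C7 and C5 into a repulsive face-to-face contact. That contact should cost energy against a chair arrangement, and the barrier should therefore stand above that of an unactivated chair-like path. The forecaster reasoned that the ester group on C7 would stabilise radical-like character there in the transition state. It expected that effect to trim the barrier a little, and it mistakenly held that the effect should make the process somewhat more dissociative and loosen both partial bonds, whereas stabilising a radical on a central carbon favours a tighter, more associative, diyl-like transition state. The forecaster thought that C2 would pick up partial radical or allylic character as its bond to C9 stretched, and that the fluorine would stabilise this weakly. From these considerations the forecaster concluded that the boat transition state would be central in its overall geometry. It expected the breaking C2-C9 bond to be the shorter of the two partial bonds and the forming C3-C4 bond to be somewhat longer. It guessed a barrier that would stand above the chair-like value even after the small trim from the ester group.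

The calculation locates a saddle point in which the reacting atoms form a ring of six atoms, boat in shape, and it carries a single imaginary frequency of 537i cm-1. Along the path the bonds change in one stage. The two sigma bonds come next. On the forming side the path ends with a C3-C4 distance of 1.54 Å at the product end of the path, and the optimised structure of the saddle point has a C3-C4 distance of 2.18 Å at the transition state. The forecast of 2.25 Å for C3-C4 turned out 0.07 Å too long, which counts as a hit. On the breaking side the path opens with a C2-C9 distance of 1.54 Å at the reactant end of the path, and the saddle point has a C2-C9 distance of 2.14 Å at the transition state. The forecast of 2.05 Å for C2-C9 turned out 0.09 Å too short, which counts as a hit. Set side by side, C3-C4 at the transition state, 2.18 Å, is longer than C2-C9, 2.14 Å.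

Charges and bond orders of the same structures are the next matter. The charges are IAO charges and the bond orders are of Wiberg's kind, in the IAO basis, at B3LYP-D3(BJ)/def2-SVP. For the carbon bearing the fluorine the calculation has C2 with a charge of 0.20 e at the reactant end of the path and C2 with a charge of 0.16 e at the transition state. For the terminal carbon of the vinyl group it has C3 with a charge of -0.29 e at the reactant end of the path and C3 with a charge of -0.27 e at the transition state. The two sigma bonds appear as C3-C4 with a bond order of 0.42 and C2-C9 with a bond order of 0.42. On the side of C5 the saddle point has C5-C2 with a bond order of 1.41 and C3-C5 with a bond order of 1.46. On the side of C7 it has C9-C7 with a bond order of 1.40 and C7-C4 with a bond order of 1.42. How far along the path does this structure stand? C3-C4 stands at 42% of its change in bond order, and C2-C9 stands at 57% of its change in bond order. The two forming and breaking bonds have made 50% of their change in bond order on average. The blind forecast that the transition state would be central holds: the saddle point is central.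

Energies remain. For these, unless the sentence names something else, read every energy as electronic energy at M06-2X/def2-TZVP on geometries from B3LYP-D3(BJ)/def2-SVP in the gas phase and every barrier as measured from the minimum at the reactant end of the path. Between the two ends of the step the calculation gives a reaction energy of 3.2 kcal/mol in electronic energy between the minima at the two ends of the path at M06-2X/def2-TZVP//B3LYP-D3(BJ)/def2-SVP in the gas phase. The height of the saddle point is the last question. With the saddle point and the minima on both sides kept as optimised at B3LYP-D3(BJ)/def2-SVP, the barrier in electronic energy above the minimum at the reactant end of the path in the gas phase comes to 39.9 kcal/mol at B3LYP-D3(BJ)/def2-SVP, 41.6 kcal/mol at PBE0-D3(BJ)/def2-SVP, 40.4 kcal/mol at PBE0-D3(BJ)/def2-TZVP, 46.3 kcal/mol at ωB97M-V/def2-TZVP and 44.3 kcal/mol at M06-2X/def2-TZVP. The blind forecast of 38.0 kcal/mol for the barrier in electronic energy above the minimum at the reactant end of the path at M06-2X/def2-TZVP//B3LYP-D3(BJ)/def2-SVP in the gas phase turned out 6.3 kcal/mol too low.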